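Next to the bond that matters sit a dimethoxyphenyl ring on the pyrazole and the fused benzene ring of a chloroquinoline. Here is the whole molecule.

`O=C(O)C1(C(Nc2[cH:4][c:5]([n:9](-[c:7]3[c:3]4[cH:6]cc(Cl)cc4nc[cH:10]3)[n:8]2)-[c:2]2[c:1](cccc2OC)OC)=O)CCCCC1`

The moving part is N9-C7, the bond that carries the quinoline on the pyrazole. No bond forms or breaks: this is a rotation about the bond linking two aromatic rings, through the flat form. Around N9-C7, N8 is bare, C5 bears an aryl ring, C10 bears a hydrogen and C3 belongs to a fused ring. Further out, an amide sits on the pyrazole carbon bonded to N8, and it leads to a cyclohexane ring carrying a carboxylic acid on the same carbon. The chlorine sits on the benzene ring of the quinoline.

The forecaster, seeing only the drawing and the motion, began by judging that the pyrazole and the quinoline gained little from staying in the same plane, and that contacts between neighbouring atoms would settle the matter. The flat form to be crossed looked the kinder of the pair, with N8 facing the peri hydrogen H6 in a tolerable, perhaps mildly attractive contact. The main pressure was placed on the other flank, where H10 pushed against C2, the ipso carbon of the dimethoxyphenyl ring. Some of that could be relieved by splaying the bond from C5 to its aryl ring and by bending at N9, though the peri contact on the far side limited how far the quinoline could lean away. The methoxy groups, lying above and below the pyrazole plane, were not seen as direct obstacles, but the forecaster counted the lost face-to-face attraction between the quinoline and the electron-rich aryl ring as a further cost. That reasoning led to a moderate barrier and to a start strongly twisted yet short of perpendicular, with the rings settled in an offset stack.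

Now the calculation. The source of both geometries and energies is a neural network potential, OrbMol v2. Start with the shape along the path. At the transition state C5 faces C10 and N8 faces C3. The torsion angle C5-N9-C7-C3 measures 180° in the transition structure. The angle between the two ring planes goes from about 55° before the turn to 0° at the transition state and to about 55° after the turn. The guess for the twist at the start, 71°, lay about 16° too wide.

Next come the contacts on each flank. Where C5 passes C10, the nearest approach is C2···H10 at 2.19 Å. Where N8 passes C3, the nearest approach is N8···H6 at 2.08 Å. The pivot carbon and the neighbouring aryl bond complete the picture. Before the turn the angle N9-C7-C3 is 121°, at the saddle point 124°, after the turn 121°. C2-C5 turns as well on the way.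

On to the energies. Gas-phase electronic energy is meant, counted from the starting form. The passage carries a barrier of 8.8 kcal/mol. The path was followed from a single starting conformer. For the barrier the forecast was 11.0 kcal/mol, 2.2 kcal/mol too high. The potential was built to copy ωB97M-V/def2-TZVPD. End minus start is 0.0 kcal/mol, too little to call one the lower. Only this passage was computed, not the one that brings C5 past C3.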